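`Br[C:1]#[N+:7][O-:8].c1ccc([C:2](c2ncco2)=[O:4])cc1`

Two bonds have to be made in this step, C1-O4 and O8-C2, and you can read them straight off the reaction: `Br[C:1]#[N+:7][O-:8].c1ccc([C:2](c2ncco2)=[O:4])cc1>>Br[C:1]1=[N:7][O:8][C@:2](c2ccccc2)(c2ncco2)[O:4]1`. What gives way to them? Look at O4-C2: it drops to a single bond. Now look at C1-N7, drawn triple on the left and double on the right. C1 keeps its bromine, and C2 keeps its phenyl group and its other ring. In the product, C1, N7, O8, C2 and O4 make up a ring of five atoms.

The step drawn here, read from left to right, is a 1,3-dipolar cycloaddition of a nitrile oxide to a carbonyl group.

So what is open? How high is the barrier of this step? If somebody quotes you "the barrier", does that number stay put when the level of theory changes? What happens to it once a solvent surrounds the molecules? And where does the step lead?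

Start by fixing the reference: the setting, unless another is named: electronic energy, ωB97M-V/def2-TZVP//B3LYP-D3(BJ)/def2-SVP, the gas phase, with a barrier measured from the separated molecules. How high is the climb, then? The calculation finds a barrier of 12.2 kcal/mol above the separated molecules, in electronic energy at ωB97M-V/def2-TZVP//B3LYP-D3(BJ)/def2-SVP in the gas phase.

Now take the same saddle point and ask the next question: what does the number do when you swap the functional or the basis set? Keeping the structures of the saddle point and of the minima on both sides as B3LYP-D3(BJ)/def2-SVP gave them, the barrier in electronic energy above the separated molecules in the gas phase is 8.7 kcal/mol at B3LYP-D3(BJ)/def2-SVP, 6.4 kcal/mol at B3LYP-D3(BJ)/6-31G(d), 10.8 kcal/mol at B3LYP-D3(BJ)/def2-TZVP, 16.3 kcal/mol at M06-2X/def2-TZVP and 12.2 kcal/mol at ωB97M-V/def2-TZVP. How big is each shift against the level that made the geometries? For the first comparison, going from B3LYP-D3(BJ)/def2-SVP to B3LYP-D3(BJ)/6-31G(d)//B3LYP-D3(BJ)/def2-SVP, in electronic energy in the gas phase, lowers the barrier, counted from the separated molecules, by 2.3 kcal/mol. For the second, going from B3LYP-D3(BJ)/def2-SVP to B3LYP-D3(BJ)/def2-TZVP//B3LYP-D3(BJ)/def2-SVP, in electronic energy in the gas phase, raises the barrier, counted from the separated molecules, by 2.1 kcal/mol. For the third, going from B3LYP-D3(BJ)/def2-SVP to M06-2X/def2-TZVP//B3LYP-D3(BJ)/def2-SVP, in electronic energy in the gas phase, raises the barrier, counted from the separated molecules, by 7.6 kcal/mol.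

Last, surround the molecules with a continuum, taking one solvent and two models at a time. For the first solvent, at B3LYP-D3(BJ)/def2-SVP, in electronic energy, a conductor-like polarizable continuum model of acetonitrile in place of the gas phase raises the barrier, counted from the separated molecules, by 2.6 kcal/mol. With the second model of that solvent, at B3LYP-D3(BJ)/def2-SVP, in electronic energy, the SMD (solvation model based on density) continuum model of acetonitrile in place of the gas phase raises the barrier, counted from the separated molecules, by 1.8 kcal/mol. For the other solvent, at B3LYP-D3(BJ)/def2-SVP, in electronic energy, a conductor-like polarizable continuum model of toluene in place of the gas phase raises the barrier, counted from the separated molecules, by 1.4 kcal/mol. And with its second model, at B3LYP-D3(BJ)/def2-SVP, in electronic energy, the SMD (solvation model based on density) continuum model of toluene in place of the gas phase raises the barrier, counted from the separated molecules, by 1.8 kcal/mol.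

Where does the path end, once you are over the saddle point? The step has a -33.7 kcal/mol reaction energy between the minima at the two ends of the path, in electronic energy at ωB97M-V/def2-TZVP//B3LYP-D3(BJ)/def2-SVP in the gas phase. The path shows a -20.4 kcal/mol reaction energy between the minima at the two ends of the path, in electronic energy at B3LYP-D3(BJ)/def2-SVP in the gas phase.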